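The forecaster could see the structures, the bonds that change, the level and the medium, and it saw no number of the calculation. Partner A is `N[CH:1](O)[OH:9]`, which bears C1, H1, H9 and O9, and partner B is `[H]/[N:6]=[CH:4]/OC`, which bears C4 and N6. In partner A, C1 carries an amino group, a hydroxyl group, the hydroxyl group of O9 and the hydrogen H1. In partner B, C4 carries a methoxy group and one hydrogen and is doubly bonded to N6, which carries one hydrogen of its own. The drawn change is plain: H1 passes from C1 to C4, and H9 passes from O9 to N6. C1-H1 and O9-H9 break, while H1-C4 and H9-N6 form. C1-O9 rises to a double bond, and C4-N6 drops to a single bond. The reacting atoms C1, H1, C4, N6, H9 and O9 form a ring of six atoms at the transition state. The products of the step are `NC(=O)O` and `COCN`.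

From this the forecaster pictured a double hydrogen transfer. It reasoned that H1 would move as a hydride-like hydrogen toward C4, and that H9 would move as a proton toward N6. The forecaster argued that the oxygen and nitrogen groups on C1 should push electron density into C1-H1. It thought that this bond should still be strong and nonpolar, and that breaking two bonds at once should add to the cost. The forecaster inferred a barrier above the encounter complex from these costs. The forecaster expected C1-H1 to be moderately stretched at the transition state, and it expected H9-N6 to be fairly short already. It judged the two ends to be roughly balanced, and it concluded that the transition state would be central.

The search for the saddle point ends at one structure with a single imaginary frequency of 1142i cm-1, and along the path the bonds change in one stage. On the oxygen side, of the stretching of the four forming and breaking bonds in the imaginary mode, O9-H9 makes up 37%. On the nitrogen side, of the stretching of the four forming and breaking bonds in the imaginary mode, H9-N6 makes up 24%.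

With the geometry in hand, the height of the step comes next. What follows is electronic energy at ωB97M-V/def2-TZVP on geometries from B3LYP-D3(BJ)/def2-SVP in the gas phase wherever nothing else is named, with each barrier counted from the complex of the two partners. The calculation gives a 40.9 kcal/mol barrier in electronic energy above the complex of the two partners at ωB97M-V/def2-TZVP//B3LYP-D3(BJ)/def2-SVP in the gas phase. The blind forecast of 26.0 kcal/mol for the barrier in electronic energy above the complex of the two partners at ωB97M-V/def2-TZVP//B3LYP-D3(BJ)/def2-SVP in the gas phase lies 14.9 kcal/mol under the calculated value. Over the whole step the path carries a -23.0 kcal/mol reaction energy in electronic energy between the minima at the two ends of the path at ωB97M-V/def2-TZVP//B3LYP-D3(BJ)/def2-SVP in the gas phase. At this level the step is more downhill than the forecaster's guess of roughly balanced ends would suggest.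

A look at each partner separates the cost of shape from the contact between the two. The electronic distortion energy of partner A at B3LYP-D3(BJ)/def2-SVP in the gas phase, 61.3 kcal/mol, is larger than that of partner B, 9.4 kcal/mol. The transition state also holds an electronic interaction energy of -49.6 kcal/mol between the two distorted partners at the transition state at B3LYP-D3(BJ)/def2-SVP in the gas phase. In the frontier orbitals, the gap from the HOMO of partner A to the LUMO of partner B at B3LYP-D3(BJ)/def2-SVP, 7.6 eV, is smaller than the gap from the HOMO of partner B to the LUMO of partner A at B3LYP-D3(BJ)/def2-SVP, 8.7 eV.

The lengths of the changing bonds give the geometry of the ring, taken one bond at a time. The bond that H1 leaves starts at C1-H1 measuring 1.11 Å at the reactant end of the path and stands at C1-H1 measuring 1.26 Å at the transition state. The forecast of 1.32 Å for C1-H1 is 0.06 Å longer than the calculated value and counts as a hit. The new bond to nitrogen ends up as H9-N6 measuring 1.02 Å at the product end of the path, and on the way there it has H9-N6 measuring 1.17 Å at the transition state. The forecast of 1.25 Å for H9-N6 is 0.08 Å longer than the calculated value and counts as a hit. For the bond that H9 leaves, the path has O9-H9 measuring 0.99 Å at the reactant end of the path and O9-H9 measuring 1.34 Å at the transition state. For the bond that H1 enters, the path has H1-C4 measuring 1.54 Å and H1-C4 measuring 1.10 Å at the product end of the path.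

Electron counts complete the description. Bond orders are Wiberg bond orders in the IAO basis and charges are IAO charges, at B3LYP-D3(BJ)/def2-SVP. The migrating hydrogens can be followed by charge. For the one leaving C1, the path shows a charge of 0.08 e on H1 at the reactant end of the path and a charge of 0.04 e on H1 at the transition state. For the one leaving O9, the path shows a charge of 0.32 e on H9 at the reactant end of the path and a charge of 0.28 e on H9 at the transition state. Between the partners, partner A has taken up 0.05 e of charge at the transition state, and partner B has given up 0.05 e of charge at the transition state.

The four bonds to the two hydrogens come next. The bond order of H1-C4 at the transition state, 0.31, is smaller than that of H9-N6, 0.58. The bond order of C1-H1 at the transition state, 0.60, is larger than that of O9-H9, 0.32. In the heavy-atom frame of the ring, the transition state has a bond order of 1.25 for C1-O9 at the transition state and a bond order of 1.36 for C4-N6. Among the bonds that form, H1-C4 has covered 33% of the way to its product bond order, and H9-N6 has covered 60% of the way to its product bond order. Among the bonds that break, C1-H1 has covered 34% of the way to its product bond order, and O9-H9 has covered 60% of the way to its product bond order. Across the two transfers, at the transition state, H9-N6 is further along than C1-H1. The four forming and breaking bonds have made 47% of their change in bond order on average at the transition state. The blind forecast that the transition state would be central holds: this is a central transition state.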